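I start from the drawing: `CCCC[N+:7]([B-:6](F)(F)[CH2:4][CH:8]=[CH2:2])=[CH2:5]>>CCCC[N:7]([B:6](F)F)[CH2:5][CH2:2][CH:8]=[CH2:4]`. On the left, N7 carries a butyl group, the methylene end C5 through a double bond, and B6. B6 carries two fluorine atoms and an allyl group, bound through C4. That group runs on to C8 and ends in the methylene end C2, with a double bond between C8 and C2. N7 has a formal positive charge and B6 a formal negative charge. On the right, both charges are gone. N7 still carries the butyl group and B6, and B6 keeps its two fluorine atoms. C5 is joined to C2, C2 to C8, and the chain ends in a double bond to C4.

Now I compare the two sides. C2-C5 forms and C4-B6 breaks. C8-C4 rises to a double bond. C2-C8 drops to a single bond. N7-C5 drops to a single bond. The step drawn here, read from left to right, is a transfer of the allyl group from boron to the imine carbon within the adduct of an allylborane with an imine, over a ring of six, giving an aminoborane. At the saddle point, the six atoms of that ring lie in a chair.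

Now the open questions. How high is the saddle point? From where do I count it? What happens to the number when the level changes, with the geometries held? What happens when the medium changes?

The setting, unless another is named: electronic energy, ωB97M-V/def2-TZVP//B3LYP-D3(BJ)/def2-SVP, the gas phase, with a barrier measured from the reactant at its lowest located minimum. The climb to the saddle point comes to a barrier of 8.9 kcal/mol in electronic energy above the reactant at its lowest located minimum at ωB97M-V/def2-TZVP//B3LYP-D3(BJ)/def2-SVP in the gas phase.

Now the starting point. All the reacting atoms stand in one molecule. The minimum at the reactant end of the path is a starting point of its own, and from it I count a barrier of 8.9 kcal/mol in electronic energy above the minimum at the reactant end of the path at ωB97M-V/def2-TZVP//B3LYP-D3(BJ)/def2-SVP in the gas phase.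

I hold the geometries and turn to the level. The barrier in electronic energy above the reactant at its lowest located minimum in the gas phase, always with the saddle point and the minima on both sides as optimised at B3LYP-D3(BJ)/def2-SVP, comes to 5.8 kcal/mol at B3LYP-D3(BJ)/def2-SVP, 5.3 kcal/mol at B3LYP-D3(BJ)/6-31G(d), 6.4 kcal/mol at M06-2X/6-31G(d), 4.6 kcal/mol at PBE0-D3(BJ)/def2-TZVP and 8.9 kcal/mol at ωB97M-V/def2-TZVP. I go through the shifts one by one. With B3LYP-D3(BJ)/def2-SVP as the reference, B3LYP-D3(BJ)/6-31G(d)//B3LYP-D3(BJ)/def2-SVP moves the barrier, counted from the reactant at its lowest located minimum, by no more than 0.5 kcal/mol, in electronic energy in the gas phase: the two values count as about the same. Next, with B3LYP-D3(BJ)/def2-SVP as the reference, M06-2X/6-31G(d)//B3LYP-D3(BJ)/def2-SVP moves the barrier, counted from the reactant at its lowest located minimum, by no more than 0.6 kcal/mol, in electronic energy in the gas phase: the two values count as about the same. And then, with B3LYP-D3(BJ)/def2-SVP as the reference, PBE0-D3(BJ)/def2-TZVP//B3LYP-D3(BJ)/def2-SVP gives a barrier, counted from the reactant at its lowest located minimum, that is 1.2 kcal/mol lower, in electronic energy in the gas phase.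

Last comes the medium. Going from the gas phase to a conductor-like polarizable continuum model of acetonitrile at B3LYP-D3(BJ)/def2-SVP, in electronic energy, raises the barrier, counted from the reactant at its lowest located minimum, by 1.8 kcal/mol. Then, going from the gas phase to the SMD (solvation model based on density) continuum model of acetonitrile at B3LYP-D3(BJ)/def2-SVP, in electronic energy, raises the barrier, counted from the reactant at its lowest located minimum, by 1.9 kcal/mol. And for the other solvent, going from the gas phase to the SMD (solvation model based on density) continuum model of toluene at B3LYP-D3(BJ)/def2-SVP, in electronic energy, moves the barrier, counted from the reactant at its lowest located minimum, by 0.9 kcal/mol: the two values count as about the same.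

Where does the step lead? The calculation finds a -22.4 kcal/mol reaction energy in electronic energy between the minima at the two ends of the path at B3LYP-D3(BJ)/def2-SVP in the gas phase. The path ends with a -23.3 kcal/mol reaction energy in electronic energy between the minima at the two ends of the path at ωB97M-V/def2-TZVP//B3LYP-D3(BJ)/def2-SVP in the gas phase.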